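The reaction drawn as `[C@@H]12c3c([C@@H]4C[C@](C[C@@H](C4)C1)([N:3](C)C)C2)cccc3.[Br:7][CH2:8]C=C>>C1[C@@H]2C[C@@H]3c4c([C@H]1C[C@@]([N+:3](C)(C)[CH2:8]C=C)(C3)C2)cccc4.[Br-:7]` puts two methyl groups and a ring carbon on N3, and that ring carbon also bears three methylene groups of a polycyclic frame that holds a fused benzene ring. C8 is a methylene carbon between Br7 and a vinyl group. In the product, N3 carries four carbon substituents and a formal positive charge, and Br7 stands alone as bromide. In kind, the step is a halide displacement at carbon by a tertiary amine. N3-C8 forms and C8-Br7 breaks.

What does it cost to reach the saddle point of this step? In which kind of energy is that cost quoted, and from which zero is it counted? To place a number on this, counting starts at the separate molecules, in gas-phase electronic energy, if nothing else is said. Geometries and energies were taken from a neural network potential named OrbMol v2.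

The bare electronic energy comes first. The calculation places the saddle point at a 22.7 kcal/mol barrier in electronic energy above the separate molecules. The path started from one starting conformer.

What does the barrier become in free energy? In the treatment of low modes after Grimme, the entropy of each vibration lies between that of a harmonic oscillator and that of a free rotor, the softer the vibration, the closer to the rotor, while zero-point energy and enthalpy stay harmonic. In free energy (low modes treated after Grimme, at 298 K and 1 atm), the barrier from the separate molecules is 15.7 kcal/mol above its value in electronic energy. The saddle point then stands at a 38.4 kcal/mol barrier in free energy above the separated molecules.

The two partners also offer a second zero beside the isolated molecules. How far apart do the two zeros lie? From the complex of both partners the electronic barrier is 4.7 kcal/mol higher than from the separated molecules. The same saddle point then shows a 27.4 kcal/mol barrier in electronic energy above the complex of both partners. In free energy, the computed figure for this saddle point is a 30.8 kcal/mol barrier in free energy above the partners' complex. The potential imitates ωB97M-V with def2-TZVPD.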